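A: Start with what the forecaster had: the drawn structures, the bonds that change and what was asked. It had no number from the calculation. The step as drawn is `C[S@@:7]([CH2:1][CH3:3])=[N:2]S(=O)(=O)c1cccc(C(F)(F)F)c1>>[CH2:3]=[CH2:1].C[S:7][NH:2]S(=O)(=O)c1cccc(C(F)(F)F)c1`. As drawn, from left to right, this step is a syn elimination of a sulfilimine over five centres, the nitrogen taking the beta hydrogen, giving an alkene and a sulfenamide.

B: Read the structures for me. What is attached to what?

A: S7 bears a methyl group, the ethyl group through C1, and N2 through a double bond. N2 carries the sulfonyl group, whose aryl ring has the trifluoromethyl group. H3 sits on C3, the end carbon of the ethyl group. As drawn, H3-N2 forms, and H3-C3 and C1-S7 break.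

B: How did the forecaster get to a barrier from that?

A: The forecaster reasoned that the sulfonyl group and its trifluoromethyl substituent would pull density from N2. It expected that pull to make the proton transfer less eager.

B: So the groups only hurt?

A: The forecaster thought otherwise. It reasoned that the same pull would make S7 more electrophilic and help C1-S7 loosen. It expected the ethyl group to bring no conjugative help to the forming alkene. The forecaster judged that these points would balance and named a figure for the barrier.

B: And what did it picture at the top of the climb?

A: The forecaster pictured both motions under way and neither complete. It expected a stretched H3-C3 and a lengthened C1-S7, and it gave each a figure. The forecaster concluded that the transition state would be central, with no strong bias to either end.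

B: Then on to the calculation. What are the energies?

A: What follows is free energy (harmonic, 1 M) at ωB97X-D/def2-TZVP on geometries from B3LYP-D3(BJ)/def2-SVP in the gas phase wherever nothing else is named, with each barrier counted from the minimum at the reactant end of the path. The path ends with a reaction energy of -4.5 kcal/mol in free energy (harmonic, 1 M) between the minima at the two ends of the path at ωB97X-D/def2-TZVP//B3LYP-D3(BJ)/def2-SVP in the gas phase.

B: How high is the climb?

A: The calculation gives a 28.9 kcal/mol barrier in free energy (harmonic, 1 M) above the minimum at the reactant end of the path at ωB97X-D/def2-TZVP//B3LYP-D3(BJ)/def2-SVP in the gas phase. The blind forecast of 30.0 kcal/mol for the barrier in free energy (harmonic, 1 M) above the minimum at the reactant end of the path at ωB97X-D/def2-TZVP//B3LYP-D3(BJ)/def2-SVP in the gas phase lies 1.1 kcal/mol over the calculated value and counts as a hit.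

B: What kind of path is it, and what does the saddle point do?

A: The path runs in one stage, with a single imaginary frequency of 766i cm-1. Of the stretching of the three forming and breaking bonds in the imaginary mode, H3-N2 makes up 56%, and of the stretching of the three forming and breaking bonds in the imaginary mode, H3-C3 makes up 41%. Along the path H3-C3 and H3-N2 change together.

B: Take the lengths one bond at a time, starting from H3-C3.

A: Computed, this bond goes from H3-C3 at 1.10 Å at the reactant end of the path to H3-C3 at 1.28 Å at the transition state. The forecast of 1.35 Å for H3-C3 is 0.07 Å longer than the calculated value and counts as a hit.

B: And the bond to sulfur?

A: The optimised structures have C1-S7 at 1.83 Å at the reactant end of the path and C1-S7 at 2.41 Å at the transition state. The forecast of 2.30 Å for C1-S7 is 0.11 Å shorter than the calculated value and counts as a hit.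

B: Where does H3 stand relative to the nitrogen?

A: The calculation has H3-N2 at 1.42 Å and H3-N2 at 1.03 Å at the product end of the path.

B: Lengths alone leave the look of the saddle point open. What do the electrons say?

A: By bond order is meant the Wiberg bond order in the IAO basis, by charge the IAO charge, at B3LYP-D3(BJ)/def2-SVP. The saddle point has an H3-N2 bond order of 0.35 at the transition state, an H3-C3 bond order of 0.54 and a C1-S7 bond order of 0.44. Between the carbons there is a C3-C1 bond order of 1.37.

B: What happens on sulfur and nitrogen?

A: S7 goes from a charge of 0.87 e on S7 at the reactant end of the path to a charge of 0.52 e on S7 at the transition state. N2 goes from a charge of -0.99 e on N2 at the reactant end of the path to a charge of -0.84 e on N2 at the transition state.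

B: How far has each bond come, then?

A: H3-N2 stands at 40% of its change in bond order, H3-C3 stands at 44% of its change in bond order, and C1-S7 stands at 53% of its change in bond order. The three forming and breaking bonds have made 46% of their change in bond order on average, with a synchronicity of 0.92 at the transition state. The blind forecast that the transition state would be central holds: the saddle point is central.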